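Which bonds have to be made and which broken, and between which labelled atoms, in `CCC[C:1]#[N+:3][S-:5].c1cc([C:9]#[CH:7])co1>>CCC[c:1]1[n:3][s:5][c:9](-c2ccoc2)[cH:7]1`?

The step drawn here, read from left to right, is a 1,3-dipolar cycloaddition of a nitrile sulfide to an alkyne.

Two bonds have to be made: C1-C7 and S5-C9. None has to be broken outright. The bonds C1-N3 and C7-C9 stay in place; each is drawn triple in its reactant and as a ring bond in the product.

What does the nitrile sulfide bring? In `CCC[C:1]#[N+:3][S-:5]` the atoms C1, N3 and S5 form a chain, with S5 at its end. C1 carries a propyl group and is triple-bonded to N3. N3 carries the formal positive charge and S5 the formal negative charge.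

What does the alkyne bring? In `[CH:7]#[C:9]c1ccoc1` the triple bond C7-C9 stands at the end of the molecule. C7 is the terminal carbon and bears one hydrogen. C9 bears a furan ring, a ring of five atoms with one oxygen, attached through a ring carbon that has no bond to that oxygen.

What is new in the product, `CCC[c:1]1[cH:7][c:9](-c2ccoc2)[s:5][n:3]1`? A five-membered ring closes through C1, N3, S5, C9 and C7, and it contains the nitrogen and the sulfur as neighbours. C1 now bears the propyl group and the new bond to C7, which keeps its hydrogen. C9 bears the furan ring and the new bond to S5. The drawn product carries no formal charges.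

Geometries from B3LYP-D3(BJ)/def2-SVP; on them electronic energies in the gas phase, barriers from the separated molecules. From B3LYP-D3(BJ)/def2-SVP to B3LYP-D3(BJ)/def2-TZVP this step's barrier goes from 6.8 kcal/mol to 9.6 kcal/mol: by +2.8 kcal/mol. The 298 steps of its class computed alike show +2.4 kcal/mol in the median for that change, eight of ten between +1.8 kcal/mol and +3.4 kcal/mol: this step lies inside that span. A next step of this class computed alike: its barrier at B3LYP-D3(BJ)/def2-SVP plus the class's median, give or take 1.0 kcal/mol, is what to expect at B3LYP-D3(BJ)/def2-TZVP: it held in eight of ten or more of these steps. For this step too the sum came within the allowance: 9.2 kcal/mol, 0.4 kcal/mol from its barrier at B3LYP-D3(BJ)/def2-TZVP.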